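The first thought on seeing `C/[N+:8]([CH2-:2])=[CH:9]/[C:7](C)=O.CCO[C:6]#[CH:4]>>CCO[C:6]1=[CH:4][C@H:9]([C:7](C)=O)[N:8](C)[CH2:2]1` goes to the atoms at the ends: C2 and C9 on one molecule, C4 and C6 on the other. The step drawn here, read from left to right, is a 1,3-dipolar cycloaddition of an azomethine ylide to an alkyne. Partner A is `[CH2-:2]/[N+:8](C)=[CH:9]\[C:7](C)=O`, which bears C2, C7, N8 and C9, and partner B is `[CH:4]#[C:6]OCC`, which bears C4 and C6. C2 is a methylene end and C9 bears the acetyl group and one hydrogen. N8 carries a methyl group and stands between these two carbons. C6 and C4 are the two carbons of the triple bond, C6 with the ethoxy group and C4 with a hydrogen. Two carbon-carbon bonds form, C2-C6 and C9-C4. The product holds a five-membered ring with a double bond next to the ethoxy group.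

From the substituents alone, the forecaster took the electron-withdrawing acetyl group to make C9 the electrophilic end, which is probably a mistake: that group stabilises negative charge at C9 and leaves the iminium-like C2 as the likelier electrophilic end. On the forecaster's premise, C2 would then be the electron-rich end. The ethoxy group should push electron density onto C4 and leave C6 relatively poor in electrons. The forecaster reasoned that the two partners would match in a complementary fashion, with C4 reaching toward C9 and C2 toward C6. It expected the acetyl group to pull the accepting orbital onto C9, again probably in error, as that orbital is likely to be larger on C2. It expected the ethoxy group to concentrate the donating orbital on C4. The C9-C4 contact should therefore be the shorter of the two at the transition state, and the C2-C6 contact should be the longer one. The forecaster judged both partners to be reactive. It expected that reactivity to keep the barrier down, though an alkyne should be a little stiffer than an alkene. It also expected long forming bonds and an early transition state.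

The optimised saddle point has a single imaginary frequency of 347i cm-1, and the path has a single stage. Of the stretching of the two forming bonds in the imaginary mode, C2-C6 makes up 80%. The structure itself has C9-C4 at 2.64 Å at the transition state. The forecast of 2.20 Å for C9-C4 came out 0.44 Å too short. The other forming bond appears with C2-C6 at 2.25 Å. The forecast of 2.45 Å for C2-C6 came out 0.20 Å too long. For comparison, the ring of the product has C9-C4 at 1.52 Å at the product end of the path and C2-C6 at 1.51 Å.

How far have the bonds come? Charges are IAO charges and bond orders are Wiberg bond orders in the IAO basis, at B3LYP-D3(BJ)/def2-SVP. The two new contacts carry a C9-C4 bond order of 0.17 at the transition state and a C2-C6 bond order of 0.27. The bonds already drawn in partner A and partner B carry a C4-C6 bond order of 2.48, a C9-C7 bond order of 1.17 and a C2-N8 bond order of 1.38. C9-C4 has made 16% of its change in bond order, and C2-C6 has made 26% of its change in bond order. The two forming bonds have made 21% of their change in bond order on average. The blind forecast that the transition state would be early holds: the saddle point is early.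

Charge also moves between the two molecules: partner A has given up 0.10 e of charge at the transition state, and partner B has taken up 0.10 e of charge at the transition state. Of the two frontier pairings, the gap from the HOMO of partner B to the LUMO of partner A at B3LYP-D3(BJ)/def2-SVP, 5.3 eV, is smaller than the gap from the HOMO of partner A to the LUMO of partner B at B3LYP-D3(BJ)/def2-SVP, 6.5 eV.

The energies remain. Unless something else is named, an energy here is an electronic energy at ωB97M-V/def2-TZVP on geometries from B3LYP-D3(BJ)/def2-SVP in the gas phase and a barrier is counted from the separated molecules. Across the whole step the calculation gives a -82.2 kcal/mol reaction energy between the separate, relaxed molecules of the two sides, in electronic energy at ωB97M-V/def2-TZVP//B3LYP-D3(BJ)/def2-SVP in the gas phase. The height of the saddle point is the last question. Level after level on the same structures (the saddle point and the minima on both sides, from B3LYP-D3(BJ)/def2-SVP), the barrier in electronic energy above the separated molecules in the gas phase reads 2.9 kcal/mol at B3LYP-D3(BJ)/def2-SVP, 4.2 kcal/mol at PBE0-D3(BJ)/def2-TZVP, 5.3 kcal/mol at ωB97X-D/def2-SVP and 5.8 kcal/mol at ωB97M-V/def2-TZVP. The blind forecast of 10.0 kcal/mol for the barrier in electronic energy above the separated molecules at ωB97M-V/def2-TZVP//B3LYP-D3(BJ)/def2-SVP in the gas phase came out 4.2 kcal/mol too high.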